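When the oxygen-bridged bicycle `CC(=O)c1ccc([C:2]2=[CH:9][C@@H:5]3[CH:7]=[CH:1][C@H:3]2O3)cc1` comes apart, which of its two unsaturated carbon bridges leaves as the alkyne? Six carbons form its ring, in the sequence C2, C9, C5, C7, C1, C3, and one oxygen links C3 to C5. The acetylphenyl group stands on C2, and C1 and C7 each carry a hydrogen. The ring holds two carbon-carbon double bonds, one between C2 and C9, the other between C1 and C7.

From this one structure two forks open. Path 1 breaks C5-C7 and C3-C1: `CC(=O)c1ccc([C:2]2=[CH:9][C@H:5]3O[C@@H:3]2[CH:1]=[CH:7]3)cc1>>CC(=O)c1ccc(-[c:2]2[cH:9][cH:5]o[cH:3]2)cc1.[CH:7]#[CH:1]`. It sends off ethyne, `C#C`, and the bridge oxygen ends up in a furan ring with C3, C2, C9 and C5, the aryl group still attached, as `CC(=O)c1ccc(-[c:2]2[cH:9][cH:5]o[cH:3]2)cc1`. In this path C5-C9 and C2-C3 gain double-bond character, C9-C2 drops to a single bond, and C7-C1 rises to a triple bond. Path 2 breaks C5-C9 and C3-C2 instead: `CC(=O)c1ccc([C:2]2=[CH:9][C@@H:5]3O[C@H:3]2[CH:1]=[CH:7]3)cc1>>CC(=O)c1ccc([C:2]#[CH:9])cc1.o1[cH:5][cH:7][cH:1][cH:3]1`. Here the aryl group departs on the alkyne `C#Cc1ccc(C(C)=O)cc1`, and the oxygen closes a furan ring with C3, C1, C7 and C5, giving the unsubstituted `[cH:1]1[cH:7][cH:5]o[cH:3]1`. In this path C5-C7 and C1-C3 gain double-bond character, C7-C1 drops to a single bond, and C9-C2 rises to a triple bond. Each of C3 and C5 gives up one carbon-carbon bond on either path, and the fork lies in which neighbour each one parts from. The reactants drawn for the two paths are mirror images, but either enantiomer can take either path.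

Three matters stand open. For the changes along the way, the bond orders are of Wiberg's kind, in the IAO basis, at B3LYP-D3(BJ)/def2-SVP. How far has each breaking bond come at its transition state? How high is each barrier? Can the two paths be told apart by those barriers?

The saddle point of path 1 shows 2.24 Å for C5-C7 and 2.09 Å for C3-C1 at the transition state of path 1. In terms of bonding, C5-C7 stands at 63% of its change in bond order, and C3-C1 stands at 56% of its change in bond order.

Turning to path 2, the optimised structure has 1.89 Å for C5-C9 and 2.46 Å for C3-C2 at the transition state of path 2. Here, C5-C9 stands at 44% of its change in bond order, and C3-C2 stands at 73% of its change in bond order.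

Now the climb to these two saddle points. Energies are given in electronic energy at ωB97M-V/def2-TZVP//B3LYP-D3(BJ)/def2-SVP in the gas phase, unless something else is named, and a barrier is counted from the reactant at its lowest located minimum. The barrier in electronic energy above the reactant at its lowest located minimum at ωB97M-V/def2-TZVP//B3LYP-D3(BJ)/def2-SVP in the gas phase on path 2, 42.0 kcal/mol, and that on path 1, 41.6 kcal/mol, are about the same. Set side by side, the barrier in electronic energy above the reactant at its lowest located minimum at ωB97M-V/def2-TZVP//B3LYP-D3(BJ)/def2-SVP in the gas phase of path 1 and that of path 2 lie 0.4 kcal/mol apart, which counts as about the same. On these figures, path 1 and path 2 lie too close to name a winner.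

What, then, sets the two transition states apart? Where does each stand between reactant and products? The transition state is central in both paths. How do the two breaking bonds compare within each structure? For path 1, C5-C7 at the transition state of path 1, 2.24 Å, is longer than C3-C1, 2.09 Å. For path 2, C3-C2 at the transition state of path 2, 2.46 Å, is longer than C5-C9, 1.89 Å, and at the transition state of path 2, C5-C9 is less advanced than C3-C2.

And the separated products on each side of the fork? The reaction energy in electronic energy between the separate, relaxed molecules of the two sides at ωB97M-V/def2-TZVP//B3LYP-D3(BJ)/def2-SVP in the gas phase on path 1, 16.3 kcal/mol, is higher than that on path 2, 14.4 kcal/mol. Finally, for the reader to set beside the opening pair of barriers, the barrier in electronic energy above the reactant at its lowest located minimum at B3LYP-D3(BJ)/def2-SVP in the gas phase on path 1, 36.9 kcal/mol, is higher than that on path 2, 34.4 kcal/mol.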